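`FC(F)(F)[C:3]#[N+:4][O-:9].CC[CH:8]=[S:5]`

Reading the drawing. The trifluoromethyl group sits on C3 of the nitrile oxide `FC(F)(F)[C:3]#[N+:4][O-:9]`, the carbon end of the chain C3, N4, O9: C3 is triple-bonded to N4, N4 carries the formal plus charge and O9 the formal minus. Its partner is the thioaldehyde propanethial, `CC[CH:8]=[S:5]`, where C8 is double-bonded to S5 and bears one hydrogen and an ethyl group; S5 is the bare end, with no substituent. Each molecule brings two reacting ends. S5 bonds to C3 and O9 bonds to C8, so two bonds form, C3-S5 and O9-C8. With those, C3-N4 goes from a triple to a double bond, S5-C8 drops to a single bond, and the formal charges on N4 and O9 are gone. The product, `CC[C@@H:8]1[O:9][N:4]=[C:3](C(F)(F)F)[S:5]1`, has a new ring of five atoms. C3 now bears S5 and the trifluoromethyl group; C8 now bears S5, O9, the ethyl group and one hydrogen, and it is a stereocentre, drawn in one configuration. This reaction's class has a card (a summary in numbers, counted over reactions of one class), which rests on 34 reactions of our own computing; each is, as drawn, a 1,3-dipolar cycloaddition of a nitrile oxide to a thiocarbonyl group; without exception they pair a nitrile oxide with a thioaldehyde whose thioformyl group stands on a saturated carbon or an aromatic ring, or a thioketone; they have 11 to 21 non-hydrogen atoms in all. A barrier counts from the separated molecules; all energies are electronic, at ωB97M-V/def2-TZVP//B3LYP-D3(BJ)/def2-SVP in the gas phase. The card's median barrier is 3.5 kcal/mol, and eight of ten of its barriers lie between 1.7 kcal/mol and 5.5 kcal/mol. Tried on its own members, each left out in turn, the median of the others misses the calculated barrier by 1.2 kcal/mol on the mean; 79% of these estimates lie within two kcal/mol. For this reaction, left out of the count, the card says 3.5 kcal/mol. 3.7 kcal/mol is the barrier from this reaction's own calculation. That lies inside the span of the card's middle eight tenths. 0.2 kcal/mol too low: so the estimate came out, a miss smaller than the card's mean error of 1.2 kcal/mol. At the saddle point, C3-S5 measures 2.35 Å to 2.49 Å in eight of ten of the card's reactions, 2.43 Å by the card's estimate and 2.43 Å in the calculation; O9-C8 measures 2.34 Å to 2.57 Å in eight of ten of the card's reactions, 2.47 Å by the card's estimate and 2.54 Å in the calculation.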